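How far does the barrier of the step `[H]/N=[C:2]([CH:1]=O)\[CH:5]=[N:7]\O>>N=[C:2]=[CH:5][N:7](O)[CH:1]=O` differ from one level of theory to another?

The ring in which the bonds change is made of four atoms at the saddle point: C1, C2, C5 and N7. On the left of the arrow, C2 carries three neighbours: the nitrogen of its double bond, the formyl carbon C1, and C5. C5 is double-bonded to N7, and N7 bears a hydroxyl group. On the right of the arrow, the formyl carbon C1 stands on N7, which keeps its hydroxyl group. Four bonds change. C1-N7 forms and C2-C1 breaks, which carries the formyl group from carbon to nitrogen across the ring. C2-C5 rises to a double bond, and C5-N7 drops to a single bond. C2 then has a double bond on each side, one to its nitrogen and one to C5.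

The saddle point and the minima on both sides were optimised at B3LYP-D3(BJ)/def2-SVP, and each other level is a single point on those geometries. Three questions are open. What does going from the level of the optimisation to each other level do to the barrier? What height does the barrier have at each level? And what reaction energy belongs to each level?

The level is B3LYP-D3(BJ)/def2-SVP in the gas phase and the energies are given in electronic energy, unless something else is named; a barrier is counted from the minimum at the reactant end of the path.

Take the pair of levels that share a basis set: going from B3LYP-D3(BJ)/def2-SVP to B3LYP/def2-SVP//B3LYP-D3(BJ)/def2-SVP, in electronic energy in the gas phase, moves the barrier, counted from the minimum at the reactant end of the path, by 0.2 kcal/mol, which counts as about the same. The next single point has another functional and another basis set: going from B3LYP-D3(BJ)/def2-SVP to M06-2X/def2-TZVP//B3LYP-D3(BJ)/def2-SVP, in electronic energy in the gas phase, raises the barrier, counted from the minimum at the reactant end of the path, by 1.8 kcal/mol. A further functional on that basis set comes next: going from B3LYP-D3(BJ)/def2-SVP to ωB97M-V/def2-TZVP//B3LYP-D3(BJ)/def2-SVP, in electronic energy in the gas phase, raises the barrier, counted from the minimum at the reactant end of the path, by 2.8 kcal/mol.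

Now the heights themselves, in the same order of levels. The step carries a 58.6 kcal/mol barrier in electronic energy above the minimum at the reactant end of the path at B3LYP-D3(BJ)/def2-SVP in the gas phase. Beside it stands a 58.8 kcal/mol barrier in electronic energy above the minimum at the reactant end of the path at B3LYP/def2-SVP//B3LYP-D3(BJ)/def2-SVP in the gas phase. The calculation then has a 60.4 kcal/mol barrier in electronic energy above the minimum at the reactant end of the path at M06-2X/def2-TZVP//B3LYP-D3(BJ)/def2-SVP in the gas phase. The fourth level gives a 61.4 kcal/mol barrier in electronic energy above the minimum at the reactant end of the path at ωB97M-V/def2-TZVP//B3LYP-D3(BJ)/def2-SVP in the gas phase.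

How do the minima at the two ends of the path stand to each other, level by level? The step has a reaction energy of 6.2 kcal/mol in electronic energy between the minima at the two ends of the path at B3LYP-D3(BJ)/def2-SVP in the gas phase. Beside it stands a reaction energy of 6.0 kcal/mol in electronic energy between the minima at the two ends of the path at B3LYP/def2-SVP//B3LYP-D3(BJ)/def2-SVP in the gas phase. The third level gives a reaction energy of 4.6 kcal/mol in electronic energy between the minima at the two ends of the path at M06-2X/def2-TZVP//B3LYP-D3(BJ)/def2-SVP in the gas phase. The fourth level comes to a reaction energy of 6.9 kcal/mol in electronic energy between the minima at the two ends of the path at ωB97M-V/def2-TZVP//B3LYP-D3(BJ)/def2-SVP in the gas phase.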